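`C=C[C:7]#[N+:9][O-:5].C1C[C:1](=[O:6])C1`

Five atoms make up the ring in which the bonds change at the transition state: C7, N9, O5, C1 and O6. Before anything is claimed about this ring, what has to be known is what the structures themselves commit us to. The step as drawn is `C=C[C:7]#[N+:9][O-:5].C1C[C:1](=[O:6])C1>>C=C[C:7]1=[N:9][O:5][C:1]2(CCC2)[O:6]1`.

As drawn, from left to right, this step is a 1,3-dipolar cycloaddition of a nitrile oxide to a carbonyl group.

Read the left side atom by atom. C7 carries a vinyl group and is triply bonded to N9, which bears a formal positive charge, and N9 is joined to O5, which bears a formal negative charge. In the second molecule, C1 belongs to a four-membered carbon ring and is double-bonded to O6. Two bonds form: C7-O6 and O5-C1. O6-C1 drops to a single bond, and the product shows C7-N9 as a double bond. C1 is then the one atom shared by the new ring and the four-membered ring.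

None of this tells us the height of the path between the two ends. How high is the saddle point? Measured from what, in which kind of energy, and by which method? Can one saddle point carry several barriers, all of them correct?

The terms have to be fixed before any figure can mean anything: unless something else is named, an energy here is an electronic energy at ωB97M-V/def2-TZVP on geometries from B3LYP-D3(BJ)/def2-SVP in the gas phase, and a barrier is counted from the separated molecules. On that footing the calculation arrives at a barrier of 12.0 kcal/mol in electronic energy above the separated molecules at ωB97M-V/def2-TZVP//B3LYP-D3(BJ)/def2-SVP in the gas phase.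

Does that figure stay put when the method changes and the structures do not? Keeping the structures of the saddle point and of the minima on both sides as B3LYP-D3(BJ)/def2-SVP gave them, the barrier in electronic energy above the separated molecules in the gas phase is 9.9 kcal/mol at B3LYP-D3(BJ)/def2-SVP, 8.6 kcal/mol at B3LYP-D3(BJ)/6-31G(d), 12.7 kcal/mol at PBE0-D3(BJ)/def2-TZVP, 15.1 kcal/mol at ωB97X-D/6-311+G(d,p) and 12.0 kcal/mol at ωB97M-V/def2-TZVP.

A list of values still leaves a question open. What does each method do relative to the one that supplied the geometries? For the first of the three, set against B3LYP-D3(BJ)/def2-SVP, B3LYP-D3(BJ)/6-31G(d)//B3LYP-D3(BJ)/def2-SVP lowers the barrier, counted from the separated molecules, by 1.3 kcal/mol, both in electronic energy in the gas phase. For the second, set against B3LYP-D3(BJ)/def2-SVP, PBE0-D3(BJ)/def2-TZVP//B3LYP-D3(BJ)/def2-SVP raises the barrier, counted from the separated molecules, by 2.8 kcal/mol, both in electronic energy in the gas phase. For the third, set against B3LYP-D3(BJ)/def2-SVP, ωB97X-D/6-311+G(d,p)//B3LYP-D3(BJ)/def2-SVP raises the barrier, counted from the separated molecules, by 5.2 kcal/mol, both in electronic energy in the gas phase.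

That leaves the other end of the path, the product `C=CC1=NOC2(CCC2)O1`. What energy separates the minima on either side of the saddle point?

One answer is a -23.1 kcal/mol reaction energy in electronic energy between the minima at the two ends of the path at B3LYP-D3(BJ)/def2-SVP in the gas phase. The other is a -32.0 kcal/mol reaction energy in electronic energy between the minima at the two ends of the path at ωB97M-V/def2-TZVP//B3LYP-D3(BJ)/def2-SVP in the gas phase.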